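Pair to keep straight, the methyl member first and the vinyl member second: `C[N:9]=[N+:4]=[N-:1].CS(=O)(=O)/[CH:3]=[CH:8]/C>>CS(=O)(=O)[C@@H:3]1[N:9](C)[N:4]=[N:1][C@H:8]1C` and `C=C[N:9]=[N+:4]=[N-:1].CS(=O)(=O)/[CH:3]=[CH:8]/C>>C=C[N:9]1[N:4]=[N:1][C@@H:8](C)[C@@H:3]1S(C)(=O)=O`.

The pair shown is made of two reactions of a single class: each time, from left to right as drawn, a 1,3-dipolar cycloaddition of an azide to an alkene.

Same in both: the alkene on the left-hand side, carrying a methylsulfonyl group on C3 and a methyl group on C8, and beside it the azide chain N9, N4, N1, with a positive formal charge on N4 and a negative one on N1. Each left-hand side is two separate molecules. Each right-hand side is one molecule, a five-membered ring running N9, N4, N1, C8, C3, with those formal charges gone.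

For the methyl member and the vinyl member alike, N9-C3 and N1-C8 are new bonds. C3-C8 drops to a single bond, and N9-N4 drops to a single bond; no bond breaks as drawn.

The one changed group is the substituent on N9: a methyl group in the methyl member, a vinyl group in the vinyl member, joined to N9 through carbon each time. On the left-hand side it sits at the other end of the azide chain from N1. On the right-hand side it sits on the ring atom N9, bonded to N4 and C3. On both sides, then, the group stands directly on an atom whose bonds change, and the methylsulfonyl group ends up on the neighbouring ring atom.

A difference of 1.0 kcal/mol or less is too close to call; above that, the lower reaction energy is the more negative or less positive one; the reaction energies compared are electronic ones, for the gas phase; the same structures, those optimised at B3LYP-D3(BJ)/def2-SVP, are used at both levels; right-hand side less left-hand side, taken between the separate, relaxed molecules of the two sides: that is either member's reaction energy.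

The methyl member has a reaction energy of -30.5 kcal/mol at B3LYP-D3(BJ)/def2-SVP, the vinyl member one of -32.1 kcal/mol; the difference comes to 1.6 kcal/mol, and the lower value belongs to the vinyl member.

The reaction energies at ωB97M-V/def2-TZVP are -29.6 kcal/mol (the methyl member) and -31.6 kcal/mol (the vinyl member), so that the vinyl member lies 2.0 kcal/mol lower.

The difference, the vinyl member's reaction energy less the methyl member's, is itself a reaction energy: that of a formal exchange, the vinyl member's reaction run forwards and the methyl member's run backwards.

As the level changes, the methyl member's reaction energy shifts by +0.9 kcal/mol, the vinyl member's by +0.5 kcal/mol; the difference was -1.6 kcal/mol and becomes -2.0 kcal/mol: a change of 0.4 kcal/mol.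

For this class the count runs over 837 pairs, which draw on 758 reactions: a reaction energy shifts by 2.8 kcal/mol in the median, a difference by 0.4 kcal/mol (sizes only); eight in ten differences change by 1.0 kcal/mol at most; ranking is possible at B3LYP-D3(BJ)/def2-SVP for 574 pairs: at ωB97M-V/def2-TZVP the ranking comes out the same in 482, opposite in 3, too close to call in 89; this pair is one of the pairs counted for the class.

For one more pair from the class, carry the difference at B3LYP-D3(BJ)/def2-SVP over unchanged; eight times out of ten the difference at ωB97M-V/def2-TZVP lies within 1.0 kcal/mol of that; the ranking is kept in 482 of 574 ranked pairs; for a single reaction energy the median shift is 2.8 kcal/mol: at least twice a difference's 0.4 kcal/mol; whether either level is right in itself, these counts do not say.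

For this pair the rule is off by 0.4 kcal/mol, a miss within the 1.0 kcal/mol that covers eight pairs in ten; the ranking is the same both times: the vinyl member lies lower at B3LYP-D3(BJ)/def2-SVP and at ωB97M-V/def2-TZVP.

How often such an estimate holds was counted on some computed cases of the class; for further cases it may hold less often.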